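Start with what you can read off the drawing: `CO[C:1]([CH:4]=[CH2:5])=[CH2:2].COC(=O)[C:3](F)=[CH2:8]>>COC(=O)[C@@:3]1(F)[CH2:2][C:1](OC)=[CH:4][CH2:5][CH2:8]1`. What sits on the reacting atoms? C1 carries a methoxy group and is joined to the methylene end C2 by a double bond. C4 links C1 to the other methylene end, C5. In the other molecule, C3 carries a fluorine and the ester group, and C8 is a bare methylene end. Which bonds must form? C5-C8 and C2-C3 are the two new bonds, and they close a ring of six atoms.

The step drawn here, read from left to right, is a Diels-Alder reaction.

What would you expect from these structures? The forecaster reasoned that the methoxy group would make the diene electron-rich. It also reasoned that the ester and fluorine would make the other partner electron-poor. That pairing should bring the barrier down. The new fully substituted centre at C3 was expected to push it back up. For the energy of the whole step, the forecaster reasoned that trading two pi bonds for two new single bonds should release energy. The forecaster judged that the new centre at C3 and the lost conjugation between ester and alkene would temper that release.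

So how high is the climb? What follows is electronic energy at ωB97M-V/def2-TZVP on geometries from B3LYP-D3(BJ)/def2-SVP in the gas phase, with each barrier counted from the separated molecules, wherever nothing else is named. The transition state in question is the exo one, with its reacting atoms in a ring of six. The calculation finds a 20.3 kcal/mol barrier at ωB97M-V/def2-TZVP//B3LYP-D3(BJ)/def2-SVP in the gas phase, in electronic energy, above the separated molecules. The blind forecast of 17.0 kcal/mol for the barrier in electronic energy above the separated molecules at ωB97M-V/def2-TZVP//B3LYP-D3(BJ)/def2-SVP in the gas phase proved 3.3 kcal/mol too low.

But is that the only number you can call the barrier? Walk through the kinds of energy. Next comes a 21.7 kcal/mol barrier at ωB97M-V/def2-TZVP//B3LYP-D3(BJ)/def2-SVP in the gas phase, in electronic energy with zero-point energy, above the separated molecules. Then you meet a 21.0 kcal/mol barrier at ωB97M-V/def2-TZVP//B3LYP-D3(BJ)/def2-SVP in the gas phase, in enthalpy, above the separated molecules. The free energy of activation is the free-energy difference between the saddle point and the starting molecules. Its plain form is a 35.0 kcal/mol barrier at ωB97M-V/def2-TZVP//B3LYP-D3(BJ)/def2-SVP in the gas phase, in free energy (harmonic, 1 atm), above the separated molecules. Changing the standard state brings a 33.1 kcal/mol barrier at ωB97M-V/def2-TZVP//B3LYP-D3(BJ)/def2-SVP in the gas phase, in free energy (harmonic, 1 M), above the separated molecules. Treating the low modes differently brings a 35.7 kcal/mol barrier at ωB97M-V/def2-TZVP//B3LYP-D3(BJ)/def2-SVP in the gas phase, in free energy (low modes after Grimme, 1 atm), above the separated molecules. With both changes you arrive at a 33.8 kcal/mol barrier at ωB97M-V/def2-TZVP//B3LYP-D3(BJ)/def2-SVP in the gas phase, in free energy (low modes after Grimme, 1 M), above the separated molecules.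

What about the level of theory? Keep the same geometries and change the level, and the barrier in electronic energy above the separated molecules in the gas phase, always with the saddle point and the minima on both sides as optimised at B3LYP-D3(BJ)/def2-SVP, comes to 13.0 kcal/mol at B3LYP-D3(BJ)/def2-SVP, 17.7 kcal/mol at M06-2X/6-311+G(d,p), 17.7 kcal/mol at ωB97X-D/def2-SVP, 21.4 kcal/mol at ωB97X-D/def2-TZVP and 20.3 kcal/mol at ωB97M-V/def2-TZVP. Taken one at a time, going from B3LYP-D3(BJ)/def2-SVP to M06-2X/6-311+G(d,p)//B3LYP-D3(BJ)/def2-SVP, in electronic energy in the gas phase, raises the barrier, counted from the separated molecules, by 4.7 kcal/mol, and going from B3LYP-D3(BJ)/def2-SVP to ωB97X-D/def2-SVP//B3LYP-D3(BJ)/def2-SVP, in electronic energy in the gas phase, raises the barrier, counted from the separated molecules, by 4.7 kcal/mol. With the bigger basis set, going from B3LYP-D3(BJ)/def2-SVP to ωB97X-D/def2-TZVP//B3LYP-D3(BJ)/def2-SVP, in electronic energy in the gas phase, raises the barrier, counted from the separated molecules, by 8.4 kcal/mol.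

And a continuum solvent? At B3LYP-D3(BJ)/def2-SVP, in electronic energy, a conductor-like polarizable continuum model of toluene in place of the gas phase moves the barrier, counted from the separated molecules, by 0.1 kcal/mol: the two values count as about the same, and at B3LYP-D3(BJ)/def2-SVP, in electronic energy, the SMD (solvation model based on density) continuum model of toluene in place of the gas phase moves the barrier, counted from the separated molecules, by 0.5 kcal/mol: the two values count as about the same. Likewise, at B3LYP-D3(BJ)/def2-SVP, in electronic energy, a conductor-like polarizable continuum model of acetonitrile in place of the gas phase moves the barrier, counted from the separated molecules, by 0.2 kcal/mol: the two values count as about the same, and at B3LYP-D3(BJ)/def2-SVP, in electronic energy, the SMD (solvation model based on density) continuum model of acetonitrile in place of the gas phase moves the barrier, counted from the separated molecules, by 0.6 kcal/mol: the two values count as about the same.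

Where does the step lead? The path shows a -32.6 kcal/mol reaction energy at B3LYP-D3(BJ)/def2-SVP in the gas phase, in electronic energy, between the minima at the two ends of the path. It also shows a -36.2 kcal/mol reaction energy at ωB97M-V/def2-TZVP//B3LYP-D3(BJ)/def2-SVP in the gas phase, in electronic energy, between the minima at the two ends of the path. The step carries a -49.4 kcal/mol reaction energy at ωB97M-V/def2-TZVP//B3LYP-D3(BJ)/def2-SVP in the gas phase, in electronic energy, between the separate, relaxed molecules of the two sides. The blind forecast of -35.0 kcal/mol for the reaction energy in electronic energy between the separate, relaxed molecules of the two sides at ωB97M-V/def2-TZVP//B3LYP-D3(BJ)/def2-SVP in the gas phase proved 14.4 kcal/mol too high.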